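`Fc1cc(F)cc([C:2]#[N+:3][N-:8][CH:4]=[CH2:1])c1`

The one bond we have to make is C2-C1, nothing has to break outright, and we write the step on the board like this: `Fc1cc(F)cc([C:2]#[N+:3][N-:8][CH:4]=[CH2:1])c1>>Fc1cc(F)cc([C:2]2=[N:3][N:8]=[CH:4][CH2:1]2)c1`. Reading along the chain, C2-N3 drops from a triple bond to a double bond, N8-C4 rises to a double bond and C4-C1 drops to a single bond. The aryl ring with its two fluorine atoms stays on C2. The drawn product carries a five-membered ring. As drawn, from left to right, this step is a 1,5-electrocyclisation of an N-vinyl nitrile imine.

Now the questions for the board. How high is the saddle point between these two structures? How many numbers can we honestly call its barrier, and where does each one start? All the numbers we are about to write belong to one saddle point.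

What follows is electronic energy at ωB97M-V/def2-TZVP on geometries from B3LYP-D3(BJ)/def2-SVP in the gas phase wherever nothing else is named, with each barrier counted from the reactant at its lowest located minimum. Starting with the bare electronic energy, the step has a barrier in electronic energy above the reactant at its lowest located minimum at ωB97M-V/def2-TZVP//B3LYP-D3(BJ)/def2-SVP in the gas phase that comes to 13.6 kcal/mol.

We walk along the kinds of energy from there, one term at a time. Zero-point energy comes in next, and the step then has a barrier in electronic energy with zero-point energy above the reactant at its lowest located minimum at ωB97M-V/def2-TZVP//B3LYP-D3(BJ)/def2-SVP in the gas phase that comes to 12.9 kcal/mol. The enthalpy of activation is the enthalpy of the transition state minus that of the reactant, with zero-point energy, thermal motion and the pressure-volume term all counted on top of the electronic energy. For this step we write a barrier in enthalpy above the reactant at its lowest located minimum at ωB97M-V/def2-TZVP//B3LYP-D3(BJ)/def2-SVP in the gas phase that comes to 12.2 kcal/mol. Going from electronic energy to enthalpy at B3LYP-D3(BJ)/def2-SVP in the gas phase lowers the barrier, counted from the reactant at its lowest located minimum, by 1.4 kcal/mol.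

Free energy is the next column on the board. In the harmonic treatment we write down a barrier in free energy (harmonic, 1 atm) above the reactant at its lowest located minimum at ωB97M-V/def2-TZVP//B3LYP-D3(BJ)/def2-SVP in the gas phase that comes to 14.5 kcal/mol. The low modes after Grimme bring us to a barrier in free energy (low modes after Grimme, 1 atm) above the reactant at its lowest located minimum at ωB97M-V/def2-TZVP//B3LYP-D3(BJ)/def2-SVP in the gas phase that comes to 13.9 kcal/mol. Then comes the standard state. For the harmonic treatment we now write a barrier in free energy (harmonic, 1 M) above the reactant at its lowest located minimum at ωB97M-V/def2-TZVP//B3LYP-D3(BJ)/def2-SVP in the gas phase that comes to 14.5 kcal/mol. For the low modes after Grimme the entry is a barrier in free energy (low modes after Grimme, 1 M) above the reactant at its lowest located minimum at ωB97M-V/def2-TZVP//B3LYP-D3(BJ)/def2-SVP in the gas phase that comes to 13.9 kcal/mol.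

From where do we count? We have one molecule here, which closes on itself. The minimum at the reactant end of the path is a starting point of its own, and from it the step has a barrier in electronic energy above the minimum at the reactant end of the path at ωB97M-V/def2-TZVP//B3LYP-D3(BJ)/def2-SVP in the gas phase that comes to 13.6 kcal/mol.

Where does the step lead? The step shows a reaction energy in electronic energy between the minima at the two ends of the path at ωB97M-V/def2-TZVP//B3LYP-D3(BJ)/def2-SVP in the gas phase that comes to -50.9 kcal/mol. The path also shows a reaction energy in electronic energy between the minima at the two ends of the path at B3LYP-D3(BJ)/def2-SVP in the gas phase that comes to -38.5 kcal/mol.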